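`[CH:4]#[N+:6][NH-:3].CS[C:9]#[C:8]C`

Two new bonds have to be made: C4-C9 forms and N3-C8 forms. They join `[CH:4]#[N+:6][NH-:3]`, a chain of three heavy atoms with a formal positive charge on N6 and a formal negative charge on N3, to the alkyne `CS[C:9]#[C:8]C`, in which C9 bears the methylthio group and C8 a methyl group. None of the drawn bonds has to be broken.

What becomes of the two triple bonds of the starting molecules? In the drawing of the product `CS[c:9]1[cH:4][n:6][nH:3][c:8]1C` all five labelled atoms are members of a five-membered ring, and no triple bond is drawn in it.

What does the arrangement look like at the top of the path? At the saddle point the reacting atoms C4, N6, N3, C8 and C9 form a ring of five atoms. This geometry was optimised at B3LYP-D3(BJ)/def2-SVP in the gas phase, as were the minima on both sides of it. All other levels are single points on these geometries.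

How high is the barrier, and how does the number depend on the level at which the energy is evaluated? A convention comes before any number: unless something else is named, an energy here is an electronic energy at B3LYP-D3(BJ)/def2-SVP in the gas phase, and a barrier is counted from the separated molecules.

What does a change from the geometry's own level to PBE0-D3(BJ)/def2-SVP do? In the calculation, set against B3LYP-D3(BJ)/def2-SVP, PBE0-D3(BJ)/def2-SVP//B3LYP-D3(BJ)/def2-SVP moves the barrier, counted from the separated molecules, by 0.5 kcal/mol, which counts as about the same, both in electronic energy in the gas phase.

And a change to PBE0-D3(BJ)/def2-TZVP? Here, set against B3LYP-D3(BJ)/def2-SVP, PBE0-D3(BJ)/def2-TZVP//B3LYP-D3(BJ)/def2-SVP raises the barrier, counted from the separated molecules, by 1.2 kcal/mol, both in electronic energy in the gas phase.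

What of ωB97X-D/def2-SVP? The single points show that, set against B3LYP-D3(BJ)/def2-SVP, ωB97X-D/def2-SVP//B3LYP-D3(BJ)/def2-SVP raises the barrier, counted from the separated molecules, by 2.9 kcal/mol, both in electronic energy in the gas phase.

What remains is M06-2X/def2-TZVP. For it, set against B3LYP-D3(BJ)/def2-SVP, M06-2X/def2-TZVP//B3LYP-D3(BJ)/def2-SVP raises the barrier, counted from the separated molecules, by 4.3 kcal/mol, both in electronic energy in the gas phase.

What are the barriers themselves? At the geometry's own level the calculation finds a barrier of 6.5 kcal/mol in electronic energy above the separated molecules at B3LYP-D3(BJ)/def2-SVP in the gas phase. The single points then yield a barrier of 6.0 kcal/mol in electronic energy above the separated molecules at PBE0-D3(BJ)/def2-SVP//B3LYP-D3(BJ)/def2-SVP in the gas phase. After it stands a barrier of 7.7 kcal/mol in electronic energy above the separated molecules at PBE0-D3(BJ)/def2-TZVP//B3LYP-D3(BJ)/def2-SVP in the gas phase. Next in the order comes a barrier of 9.4 kcal/mol in electronic energy above the separated molecules at ωB97X-D/def2-SVP//B3LYP-D3(BJ)/def2-SVP in the gas phase. The series closes with a barrier of 10.8 kcal/mol in electronic energy above the separated molecules at M06-2X/def2-TZVP//B3LYP-D3(BJ)/def2-SVP in the gas phase.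

How much energy separates the two sides of the step? The optimised structures lead to a reaction energy in electronic energy between the separate, relaxed molecules of the two sides at B3LYP-D3(BJ)/def2-SVP in the gas phase that comes to -108.3 kcal/mol. The next two computed values are a reaction energy in electronic energy between the separate, relaxed molecules of the two sides at PBE0-D3(BJ)/def2-SVP//B3LYP-D3(BJ)/def2-SVP in the gas phase that comes to -119.0 kcal/mol and a reaction energy in electronic energy between the separate, relaxed molecules of the two sides at PBE0-D3(BJ)/def2-TZVP//B3LYP-D3(BJ)/def2-SVP in the gas phase that comes to -111.8 kcal/mol. The two remaining levels have a reaction energy in electronic energy between the separate, relaxed molecules of the two sides at ωB97X-D/def2-SVP//B3LYP-D3(BJ)/def2-SVP in the gas phase that comes to -117.0 kcal/mol and a reaction energy in electronic energy between the separate, relaxed molecules of the two sides at M06-2X/def2-TZVP//B3LYP-D3(BJ)/def2-SVP in the gas phase that comes to -105.9 kcal/mol.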